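`COC(=O)[C:4]1=[C:1](OC(F)(F)F)[C@H:8]2O[C@@H:7]1[CH:3]=[CH:9]2`

A methyl ester group sits on C4 and a trifluoromethoxy group on C1, the two carbons of one double bond, in the reaction `COC(=O)[C:4]1=[C:1](OC(F)(F)F)[C@H:8]2O[C@@H:7]1[CH:3]=[CH:9]2>>COC(=O)[C:4]#[C:1]OC(F)(F)F.o1[cH:8][cH:9][cH:3][cH:7]1`. As drawn, from left to right, this step is a retro-Diels-Alder loss of an alkyne from a 7-oxanorbornadiene to a furan.

What are the other two reacting atoms? They are C7, bonded to C4, and C8, bonded to C1. Each of the two carries one hydrogen and is bonded to the same bridging oxygen.

What is the reactant as a whole? It is a bicycle, `COC(=O)[C:4]1=[C:1](OC(F)(F)F)[C@@H:8]2[CH:9]=[CH:3][C@H:7]1O2`: a six-membered carbon ring spanned by one oxygen atom. Walking round the carbon ring from C4 leads to C1, C8, C9, C3 and C7, and C7 closes back onto C4. The ring has two double bonds, C4-C1 and C9-C3, and each bridgehead stands between them.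

What stands on the product side? There are two separate molecules. One is the alkyne `COC(=O)[C:4]#[C:1]OC(F)(F)F`, in which C4 and C1 are the two alkyne carbons. The other is the furan `[cH:3]1[cH:9][cH:8]o[cH:7]1`, a five-membered ring of one oxygen and four carbons. In the furan, the ring runs from the oxygen through C8, C9, C3 and C7 and back to the oxygen.

Which bonds change? Two bonds break, C8-C1 and C7-C4, and no new bond joins atoms that were apart in the reactant. C4-C1 rises to a triple bond. C8-C9 and C3-C7 each gain double-bond character in the furan, and C9-C3 drops to a single bond.

Reaction energies are differences between the separate, relaxed molecules of the two sides; all energies are electronic energies in the gas phase; the geometries come from B3LYP-D3(BJ)/def2-SVP and stay the same at both levels. From B3LYP-D3(BJ)/def2-SVP to B3LYP-D3(BJ)/def2-TZVP this step's reaction energy goes from 27.8 kcal/mol to 22.9 kcal/mol; the shift is -4.9 kcal/mol. Within the class, over 242 counted steps, the same change of level shifts the reaction energy by -4.5 kcal/mol in the median, by -6.1 kcal/mol to -3.8 kcal/mol in eight of ten; this step, one of those counted, lies inside that span. On a further step of the class, take 4.5 kcal/mol off its reaction energy at B3LYP-D3(BJ)/def2-SVP to estimate the one at B3LYP-D3(BJ)/def2-TZVP, give or take 1.6 kcal/mol, as far as that span reaches from the median; the margin is on the shift between the two levels alone, not on how accurate either level is. On this step: 27.8 kcal/mol less 4.5 kcal/mol gives 23.3 kcal/mol, against 22.9 kcal/mol at B3LYP-D3(BJ)/def2-TZVP, a gap of 0.4 kcal/mol, inside the margin. For steps of this kind the more reliable ωB97M-V/def2-TZVP puts the reaction energy about 7 kcal/mol higher than B3LYP-D3(BJ)/def2-TZVP does, which would make it about +30 kcal/mol for this step.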